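`C=C/[CH:4]=[N+:6](/C)[O-:9].NC(=O)[CH:5]=[CH2:8]>>C=C[C@H:4]1[N:6](C)[O:9][CH2:8][C@H:5]1C(N)=O`

`CC/[CH:4]=[N+:6](/C)[O-:9].NC(=O)[CH:5]=[CH2:8]>>CC[C@H:4]1[N:6](C)[O:9][CH2:8][C@H:5]1C(N)=O`

Read from left to right, both reactions drawn here are of one class: each is a 1,3-dipolar cycloaddition of a nitrone to an alkene.

Same in both: the alkene partner, acrylamide, with the carbamoyl group on C5 and C8 as its methylene end, and the nitrone core, where C4 is double-bonded to N6 and N6 carries a methyl group and O9. N6 has the formal positive charge, O9 the formal negative one, and C4 has one hydrogen. Both reactions make the same two new bonds: C4-C5 forms and O9-C8 forms. No bond breaks as drawn. C4-N6 drops to a single bond, and C5-C8 drops to a single bond; the formal charges on N6 and O9 are gone in the products. The one group that is changed sits on C4, an atom that gains a bond: the vinyl member has a vinyl group there, its own double bond untouched in the drawing, and the ethyl member has an ethyl group, saturated throughout. Each product is an isoxazolidine, a five-membered ring running N6, O9, C8, C5, C4 and back to N6. In both products, N6 keeps its methyl group, C5 keeps the carbamoyl group, and C4 keeps the group that differs; C4 and C5 are stereocentres.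

No lower barrier is named where the two lie within 1.0 kcal/mol; both levels use one set of geometries, optimised at B3LYP-D3(BJ)/def2-SVP; both members' barriers are counted from the separated molecules; every barrier below is an electronic energy in the gas phase. The members are compared by their exo transition states, and the endo ones are left out.

At B3LYP-D3(BJ)/def2-SVP, the vinyl member has a barrier of 9.0 kcal/mol and the ethyl member one of 7.1 kcal/mol; the gap is 1.9 kcal/mol, and the lower barrier is the ethyl member's.

At ωB97M-V/def2-TZVP one finds a barrier of 12.4 kcal/mol for the vinyl member and of 11.7 kcal/mol for the ethyl member; at 0.7 kcal/mol apart the two are too close to call.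

Between B3LYP-D3(BJ)/def2-SVP and ωB97M-V/def2-TZVP the two barriers move by +3.4 kcal/mol (the vinyl member) and +4.6 kcal/mol (the ethyl member); the ethyl member's barrier less the vinyl member's makes a gap of -1.9 kcal/mol before the change and of -0.7 kcal/mol after, a move of 1.2 kcal/mol.

Taking the counted pairs of the class together, 340 pairs of 432 reactions, the median size of a barrier's move is 5.3 kcal/mol, that of a gap's move 0.6 kcal/mol; 1.0 kcal/mol or less is the move of eight gaps in ten; the order that is called at B3LYP-D3(BJ)/def2-SVP, in 249 pairs, stands at ωB97M-V/def2-TZVP in 214, is turned round in 1 and is too close to call in 34; the class's count takes in this pair too.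

If a further pair of this class is in question, the gap at ωB97M-V/def2-TZVP is estimated as the gap at B3LYP-D3(BJ)/def2-SVP, plus or minus 1.0 kcal/mol in eight cases of ten; the barriers themselves move at least twice as far: 5.3 kcal/mol in the median against 0.6 kcal/mol; these numbers leave aside how near either level comes to the truth.

Worked on this pair: a move of 1.2 kcal/mol, beyond the allowance of 1.0 kcal/mol; and the order that is called at B3LYP-D3(BJ)/def2-SVP cannot be called at ωB97M-V/def2-TZVP.

How often such an estimate holds was counted on some computed cases of the class; for further cases it may hold less often.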